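`N#C/[CH:1]=[CH:5]\[CH:4]=[CH2:7].FC(F)(F)[CH:2]=[O:3]`

The cyano group sits directly on C1, one end of the four-carbon chain of the diene `N#C/[CH:1]=[CH:5]\[CH:4]=[CH2:7]`, and C1 carries one hydrogen besides. The other end of that chain, C7, is an unsubstituted methylene end, and the two inner carbons, C5 and C4, carry one hydrogen each. Read in the order C1, C5, C4, C7, the chain has a double bond at each end and a single bond in the middle, and the cyano group and C4 are drawn on the same side of the double bond at C1. The partner, trifluoroacetaldehyde `FC(F)(F)[CH:2]=[O:3]`, has a trifluoromethyl group on its carbonyl carbon C2, which also bears one hydrogen and the carbonyl oxygen O3. Each substituent is therefore attached directly to an atom that takes up a new bond.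

The new bond C7-C2 forms between the methylene end of the diene and the carbonyl carbon, and the new bond C1-O3 forms between the cyano-bearing carbon and the carbonyl oxygen. Two bonds form, and none is drawn as breaking. In the same step, C5-C1, C7-C4 and C2-O3 each drop to a single bond, and C4-C5 rises to a double bond.

The product `N#C[C@H:1]1[CH:5]=[CH:4][CH2:7][C@@H:2](C(F)(F)F)[O:3]1` is a six-membered ring of five carbons and one oxygen, with the ring order C1, C5, C4, C7, C2, O3. The ring oxygen is flanked by C1 and C2. The cyano group stays on C1 and the trifluoromethyl group stays on C2, so both stand on the carbons next to the ring oxygen. C7 is now a ring methylene between C4 and C2. C1 and C2 each keep one hydrogen and are drawn as defined stereocentres.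

As drawn, this reaction is a hetero-Diels-Alder reaction of a diene with a heterodienophile; a card of that class is counted over 36 such reactions that we have computed ourselves, each with a path that joins its two ends; all of them are computed here along the path that takes the exo approach, and pair butadiene or a 1-substituted open-chain diene with an aliphatic aldehyde. A barrier counts from the separated molecules; all energies are electronic, at ωB97M-V/def2-TZVP//B3LYP-D3(BJ)/def2-SVP in the gas phase. The card's median barrier is 27.4 kcal/mol, and eight of ten of its barriers lie between 21.1 kcal/mol and 30.8 kcal/mol. Tried on its own members, each left out in turn, the median of the others misses the calculated barrier by 2.8 kcal/mol on the mean; 50% of these estimates lie within two kcal/mol. Made without this reaction, the estimate is 27.5 kcal/mol. The barrier from the calculation itself is 25.3 kcal/mol. This barrier lies inside the span in which eight of ten of the card's barriers lie. The estimate is 2.2 kcal/mol too high; this miss is smaller than the card's mean error, 2.8 kcal/mol. At the saddle point, C7-C2 measures 2.00 Å to 2.19 Å in eight of ten of the card's reactions, 2.08 Å by the card's estimate and 2.02 Å in the calculation; C1-O3 measures 1.87 Å to 2.05 Å in eight of ten of the card's reactions, 1.97 Å by the card's estimate and 2.10 Å in the calculation. Judged by how far the bond changes have come, the transition state is early.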